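Exam question: how does the reaction `N#C[C@H:1]1[C:2](=O)[CH:3]=[C:8]1c1ccccc1F>>N#C/[CH:1]=[C:8](\c1ccccc1F)[CH:3]=[C:2]=O` run along its path, bond by bond and in energy?

The reactant holds a four-membered ring made of C1, C2, C3 and C8. C1 carries the cyano group and one hydrogen, and its ring neighbours are C2 and C8. C2 is the carbonyl carbon, and its ring neighbours are C1 and C3. C3 carries one hydrogen and is double-bonded to C8. C8 carries the fluorophenyl group, whose fluorine stands on the aryl carbon next to the point of attachment. The cyano group and the carbonyl group thus sit on neighbouring ring atoms, C1 and C2, and the fluorophenyl group sits on C8, next to both C1 and C3.

Across the arrow, C2-C1 breaks, and the ring opens to a chain that runs C1, C8, C3, C2. C8-C1 rises to a double bond. C3-C8 drops to a single bond. C2-C3 rises to a double bond, and C2 keeps its oxygen, so C2 ends up with two double bonds. The cyano group stays on C1, the fluorophenyl group stays on C8, and the hydrogens stay on C1 and C3. The aryl ring is the one ring left in the product.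

As drawn, from left to right, this step is an electrocyclic ring opening of a cyclobutenone to a vinylketene.

The setting, unless another is named: electronic energy, B3LYP-D3(BJ)/def2-SVP, the gas phase, with a barrier measured from the minimum at the reactant end of the path. By bond order is meant the Wiberg bond order in the IAO basis, by charge the IAO charge.

The bond to watch along the path is C2-C1, the one that joins the carbonyl carbon to the carbon bearing the cyano group. At 2% of the stretch of the path in which the bonds change, the electronic energy at B3LYP-D3(BJ)/def2-SVP in the gas phase is 6.9 kcal/mol above the minimum at the reactant end of the path, with C2-C1 at 1.68 Å (bond order 0.80).

At what point of the stretch does C2-C1 reach the middle of its change? C2-C1 reaches half of its change at 53% of the stretch of the path in which the bonds change. Where does the transition state lie? The transition state is reached at 61% of that stretch. How far has the breaking bond changed at that point? At the transition state the breaking bond stands at 61% of its change in bond order; under 40% counts as early and over 60% as late, so it is late; the per cent of the stretch measures something else, the place on the way.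

How high is the barrier? The path shows a barrier that comes to 18.7 kcal/mol in electronic energy above the minimum at the reactant end of the path at B3LYP-D3(BJ)/def2-SVP in the gas phase. Beside it stands a barrier that comes to 22.7 kcal/mol in electronic energy above the minimum at the reactant end of the path at ωB97M-V/def2-TZVP//B3LYP-D3(BJ)/def2-SVP in the gas phase.

Past the transition state, C2-C1 is again the bond to look at. At 76% of the stretch of the path in which the bonds change, the electronic energy at B3LYP-D3(BJ)/def2-SVP in the gas phase is 16.5 kcal/mol above the minimum at the reactant end of the path, with C2-C1 at 2.28 Å (bond order 0.21). The point at 76% of that stretch is not the path's end: its energy stands 18.7 kcal/mol above the minimum at the product end of the path. The calculation gives a reaction energy of -2.2 kcal/mol in electronic energy between the minima at the two ends of the path at B3LYP-D3(BJ)/def2-SVP in the gas phase.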